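How much of the new ring is already in place at the saddle point?

The reaction as drawn is `CO/[CH:3]=[CH:9]/[CH:1]=[CH2:7].COC[CH:6]=[S:4]>>COC[C@H:6]1[CH2:7][CH:1]=[CH:9][C@H:3](OC)[S:4]1`. As drawn, from left to right, this step is a hetero-Diels-Alder reaction of a diene with a thiocarbonyl compound. Partner A is `[CH2:7]=[CH:1]/[CH:9]=[CH:3]/OC`, which bears C1, C3, C7 and C9, and partner B is `COC[CH:6]=[S:4]`, which bears S4 and C6.

Which bonds have to change? Partner A is a chain of four carbons in the sequence C7, C1, C9, C3, with double bonds at C7-C1 and C9-C3. C7 is a methylene end, and a methoxy group sits on C3. In partner B, C6 is double-bonded to S4, and a methoxymethyl group sits on C6. In the product, C7-C6 forms and C3-S4 forms, and these two new bonds close a six-membered ring of S4, C3, C9, C1, C7 and C6. C7-C1, C9-C3 and C6-S4 each drop to a single bond, and C1-C9 rises to a double bond.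

How long are the two new bonds at the saddle point? There the reacting atoms form a ring of six atoms, in the exo arrangement. The optimised structure has C7-C6 at 2.24 Å and C3-S4 at 2.75 Å at the transition state. Beside these stand C7-C6 at 1.52 Å at the product end of the path and C3-S4 at 1.85 Å.

How far has each new bond come? Here charges are IAO charges and bond orders are Wiberg bond orders in the IAO basis, at B3LYP-D3(BJ)/def2-SVP. The bond order of C7-C6 at the transition state, 0.34, is larger than that of C3-S4, 0.19. In terms of progress, C7-C6 stands at 31% of its change in bond order at the transition state, and C3-S4 stands at 17% of its change in bond order. The path has a single stage, and the calculation puts the pair at a synchronicity of 0.70 at the transition state.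

What of the bonds that are changing their character in the old skeleton? The saddle point holds a C6-S4 bond order of 1.54 at the transition state and a C1-C9 bond order of 1.32. Where, then, does this structure lie between the two ends? On average the two forming bonds stand at 24% of their change in bond order, and the saddle point is early.

Which partner gives electrons on the way there? Partner A has given up 0.22 e of charge at the transition state, and partner B has taken up 0.22 e of charge at the transition state. What of S4 itself? This atom carries a charge of -0.05 e on S4 at the reactant end of the path, set against a charge of -0.17 e on S4 at the transition state. Between the frontier orbitals of the two molecules, the gap from the HOMO of partner A to the LUMO of partner B at B3LYP-D3(BJ)/def2-SVP, 3.5 eV, is smaller than the gap from the HOMO of partner B to the LUMO of partner A at B3LYP-D3(BJ)/def2-SVP, 5.7 eV.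

What does it cost to bend the two molecules into shape? From here on, energies are given in electronic energy at ωB97X-D/def2-SVP//B3LYP-D3(BJ)/def2-SVP in the gas phase and a barrier is counted from the separated molecules, unless something else is named. For the bending, the electronic distortion energy of partner B at B3LYP-D3(BJ)/def2-SVP in the gas phase, 6.8 kcal/mol, is smaller than that of partner A, 11.1 kcal/mol. Once bent, the two meet with an electronic interaction energy of -17.8 kcal/mol between the two distorted partners at the transition state at B3LYP-D3(BJ)/def2-SVP in the gas phase.

How high is the barrier for the whole step? The calculation finds a 5.2 kcal/mol barrier in electronic energy above the separated molecules at ωB97X-D/def2-SVP//B3LYP-D3(BJ)/def2-SVP in the gas phase.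

And where does the step end? The ring closes with a reaction energy of -44.4 kcal/mol in electronic energy between the separate, relaxed molecules of the two sides at ωB97X-D/def2-SVP//B3LYP-D3(BJ)/def2-SVP in the gas phase.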